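Given the sulfine `CC(C)/[CH:7]=[S+:2]/[O-:6]` and the alkene `C/[CH:8]=[CH:3]/c1ccco1`, which alkene carbon ends up on oxygen, and with the methyl group endo or exo, on the path with the lowest barrier?

The structures define the choices. In the sulfine, C7 carries the isopropyl group and a double bond to S2, and S2 carries O6, with the formal charges drawn on these two atoms. In the alkene, C8 carries the methyl group, C3 carries the furan ring, and a double bond joins the two. Ring closure joins C7 to one alkene carbon and O6 to the other, and the new ring holds five atoms: C7, S2, O6, C3 and C8. Two bonds form, and C7-S2 and C3-C8 each drop to a single bond. Two pairings of atoms exist, and each comes in an endo and an exo form, which gives four paths. Endo and exo go by the alkene's methyl group here, and not by its aryl group.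

One pairing joins C7 to C3 and O6 to C8, placing the methyl-bearing carbon at oxygen: `CC(C)/[CH:7]=[S+:2]/[O-:6].C/[CH:8]=[CH:3]/c1ccco1>>CC(C)[C@@H:7]1[S:2][O:6][C@H:8](C)[C@H:3]1c1ccco1`. The endo methyl-bearing carbon at oxygen path: this sulfine has two forms, and this step starts from the one with the larger group on carbon across from the oxygen; its barrier and reaction energy count from that form alone. The other pairing joins C7 to C8 and O6 to C3, placing the methyl-bearing carbon at carbon: `CC(C)/[CH:7]=[S+:2]/[O-:6].C/[CH:8]=[CH:3]/c1ccco1>>CC(C)[C@@H:7]1[S:2][O:6][C@@H:3](c2ccco2)[C@@H:8]1C`. The endo methyl-bearing carbon at carbon path: this sulfine has two forms, and this step starts from the one with the larger group on carbon across from the oxygen; its barrier and reaction energy count from that form alone. This pairing also leads to the stereoisomer `CC(C)[C@@H:7]1[S:2][O:6][C@H:3](c2ccco2)[C@H:8]1C`. The exo methyl-bearing carbon at carbon path: this sulfine has two forms, and this step starts from the one with the larger group on carbon across from the oxygen; its barrier and reaction energy count from that form alone. The pairing of C7 with C3 likewise leads to another stereoisomer, `CC(C)[C@@H]1SO[C@@H](C)[C@@H]1c1ccco1`. The exo methyl-bearing carbon at oxygen path: this sulfine has two forms, and this step starts from the one with the larger group on carbon across from the oxygen; its barrier and reaction energy count from that form alone.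

Three matters are open. At each transition state, how far have the two new bonds come? How high is each barrier? And what sets the four transition states apart?

The new bonds can be followed path by path, in the order just given. Bond orders are Wiberg bond orders in the IAO basis and charges are IAO charges, at B3LYP-D3(BJ)/def2-SVP. In the optimised structures, C7-C3 has made 35% of its change in bond order at the transition state of the endo methyl-bearing carbon at oxygen path, and O6-C8 has made 37% of its change in bond order. Turning to the other pairing of atoms, C7-C8 has made 46% of its change in bond order at the transition state of the endo methyl-bearing carbon at carbon path, and O6-C3 has made 23% of its change in bond order. For its exo form, C7-C8 has made 48% of its change in bond order at the transition state of the exo methyl-bearing carbon at carbon path, and O6-C3 has made 13% of its change in bond order. For the remaining path, C7-C3 has made 34% of its change in bond order at the transition state of the exo methyl-bearing carbon at oxygen path, and O6-C8 has made 39% of its change in bond order.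

The heights of the four barriers come next. The setting, unless another is named: electronic energy, ωB97M-V/def2-TZVP//B3LYP-D3(BJ)/def2-SVP, the gas phase; a barrier is measured from the separated molecules. In the calculation, in rising order of the barrier in electronic energy above the separated molecules at ωB97M-V/def2-TZVP//B3LYP-D3(BJ)/def2-SVP in the gas phase: the exo methyl-bearing carbon at carbon path, 15.0 kcal/mol; the exo methyl-bearing carbon at oxygen path, 16.3 kcal/mol; the endo methyl-bearing carbon at carbon path, 18.4 kcal/mol, and the endo methyl-bearing carbon at oxygen path, 18.8 kcal/mol, about the same. The exo methyl-bearing carbon at carbon path is favoured over the exo methyl-bearing carbon at oxygen path, of the paths computed; the barrier in electronic energy above the separated molecules at ωB97M-V/def2-TZVP//B3LYP-D3(BJ)/def2-SVP in the gas phase of the exo methyl-bearing carbon at oxygen path lies 1.3 kcal/mol above that of the exo methyl-bearing carbon at carbon path. Within the pairing that joins C7 to C8, the barrier in electronic energy above the separated molecules at ωB97M-V/def2-TZVP//B3LYP-D3(BJ)/def2-SVP in the gas phase of the endo methyl-bearing carbon at carbon path lies 3.4 kcal/mol above that of the exo methyl-bearing carbon at carbon path. Across the two pairings, the barrier in electronic energy above the separated molecules at ωB97M-V/def2-TZVP//B3LYP-D3(BJ)/def2-SVP in the gas phase of the endo methyl-bearing carbon at oxygen path lies 3.8 kcal/mol above that of the exo methyl-bearing carbon at carbon path.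

A second set of barriers comes with the geometries themselves, and the reader can place it beside the first. The calculation has a barrier on the endo methyl-bearing carbon at oxygen path of 7.8 kcal/mol in electronic energy above the separated molecules at B3LYP-D3(BJ)/def2-SVP in the gas phase. Alongside it stands a barrier on the endo methyl-bearing carbon at carbon path of 6.3 kcal/mol in electronic energy above the separated molecules at B3LYP-D3(BJ)/def2-SVP in the gas phase. Next comes a barrier on the exo methyl-bearing carbon at carbon path of 3.9 kcal/mol in electronic energy above the separated molecules at B3LYP-D3(BJ)/def2-SVP in the gas phase. The set ends with a barrier on the exo methyl-bearing carbon at oxygen path of 5.4 kcal/mol in electronic energy above the separated molecules at B3LYP-D3(BJ)/def2-SVP in the gas phase.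

What of the products, measured against the starting molecules? For the four ring closures, in rising order of the reaction energy in electronic energy between the separate, relaxed molecules of the two sides at ωB97M-V/def2-TZVP//B3LYP-D3(BJ)/def2-SVP in the gas phase: the endo methyl-bearing carbon at oxygen path, -35.6 kcal/mol; the exo methyl-bearing carbon at oxygen path, -32.6 kcal/mol, and the exo methyl-bearing carbon at carbon path, -32.5 kcal/mol, and the endo methyl-bearing carbon at carbon path, -32.0 kcal/mol, about the same.

Now the transition states themselves, one question at a time. Where along the path do they stand? The transition state is early in all four paths. Which new bond has come further at each saddle point? C7-C8 is further along than O6-C3 at the transition state of the exo methyl-bearing carbon at carbon path, and at the transition state of the endo methyl-bearing carbon at carbon path, O6-C3 is less advanced than C7-C8. For the pairing that joins C7 to C3, O6-C8 and C7-C3 are about equally far along at the transition state of the exo methyl-bearing carbon at oxygen path, and O6-C8 and C7-C3 are about equally far along at the transition state of the endo methyl-bearing carbon at oxygen path.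

How is charge spread over the reacting atoms? Oxygen is the natural place to begin, as the atom drawn with the negative formal charge: in rising order of the charge on O6 at the transition state: the exo methyl-bearing carbon at carbon path, -0.78 e; the endo methyl-bearing carbon at carbon path, -0.75 e; the endo methyl-bearing carbon at oxygen path, -0.70 e, and the exo methyl-bearing carbon at oxygen path, -0.70 e, about the same. At the sulfine carbon, in rising order of the charge on C7 at the transition state: the exo methyl-bearing carbon at carbon path, -0.30 e; the endo methyl-bearing carbon at carbon path, -0.27 e, and the exo methyl-bearing carbon at oxygen path, -0.27 e, and the endo methyl-bearing carbon at oxygen path, -0.26 e, about the same. The two alkene carbons remain, path by path. The calculation has C3 with a charge of -0.19 e at the transition state of the endo methyl-bearing carbon at oxygen path and C8 with a charge of -0.01 e. Alongside these stand C8 with a charge of -0.13 e at the transition state of the endo methyl-bearing carbon at carbon path and C3 with a charge of -0.10 e. Next come C8 with a charge of -0.11 e at the transition state of the exo methyl-bearing carbon at carbon path and C3 with a charge of -0.14 e. The round ends with C3 with a charge of -0.20 e at the transition state of the exo methyl-bearing carbon at oxygen path and C8 with a charge of 0.00 e.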